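Notes on this step, groups at the reacting atoms: in `C[Si](C)(C)[C-:9]([C:1](C)=[CH2:8])[N+:7](C)=[CH2:6]>>C[Si](C)(C)[C:9]1=[C:1](C)[CH2:8][CH2:6][N:7]1C` the trimethylsilyl group sits on the carbanion carbon C9, a methyl group sits on the neighbour C1, and another methyl group sits on the neighbour N7.

As drawn, from left to right, this step is a 1,5-electrocyclisation of a C-vinyl azomethine ylide.

The reactant is `[CH2:8]=[C:1](C)[C-:9]([N+:7](=[CH2:6])C)[Si](C)(C)C`, an open chain with no net charge, carrying the formal minus on C9 and the formal plus on N7. C9 has three partners: silicon, C1 and N7. On one side, C1 is double-bonded to the methylene end C8. On the other, N7 is double-bonded to the methylene end C6. The chain to keep in mind runs C6, N7, C9, C1, C8, five atoms, and its two ends each bear two hydrogens.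

The product is `CC1=C([Si](C)(C)C)N(C)CC1`, a five-membered ring of one nitrogen and four carbons, with no formal charges left.

The new bond is C6-C8, joining the two methylene ends. No bond breaks outright. C1-C8 drops to a single bond, N7-C6 drops to a single bond, and C9-C1 rises to a double bond. N7 ends up neutral, with three single bonds.

A reaction energy is the difference between the reactant and the product, each at its lowest located minimum; the comparison is of electronic energies in the gas phase; the geometries come from B3LYP-D3(BJ)/def2-SVP and stay the same at both levels.

From M06-2X/def2-TZVP to ωB97M-V/def2-TZVP this step's reaction energy goes from -42.7 kcal/mol to -46.1 kcal/mol; that is a shift of -3.4 kcal/mol.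

For this class (169 counted steps), the median shift is -3.5 kcal/mol and eight of ten fall between -4.4 kcal/mol and -2.1 kcal/mol; this step, one of those counted, lies inside that span.

As to a further step of the class, take 3.5 kcal/mol off its reaction energy at M06-2X/def2-TZVP to estimate the one at ωB97M-V/def2-TZVP; 1.4 kcal/mol is the margin, that span's farthest reach from its median; the margin is on the shift between the two levels alone, not on how accurate either level is.

This step by the rule: -42.7 kcal/mol less 3.5 kcal/mol comes to -46.2 kcal/mol; the calculation at ωB97M-V/def2-TZVP has -46.1 kcal/mol; the difference, 0.1 kcal/mol, is inside the margin; taken over unchanged, the value at M06-2X/def2-TZVP would lie 3.4 kcal/mol from the one at ωB97M-V/def2-TZVP.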